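`O=c1o[c:3](C(F)(F)F)[cH:7][cH:4][cH:5]1.OC[C:1]#[CH:6]>>O=C1O[C@:3]2(C(F)(F)F)[CH:7]=[CH:4][C@H:5]1[C:1](CO)=[CH:6]2`

`O=c1o[c:3](-c2ccccc2)[cH:7][cH:4][cH:5]1.OC[C:1]#[CH:6]>>O=C1O[C@@:3]2(c3ccccc3)[CH:7]=[CH:4][C@@H:5]1[C:1](CO)=[CH:6]2`

The two reactions drawn here belong to one class: read from left to right, each is a Diels-Alder reaction of a 2-pyrone with an alkyne.

The alkyne partner is the same in the trifluoromethyl member and the phenyl member: a terminal alkyne with a hydroxymethyl group on C1 and a hydrogen on C6. The pyrone core is also shared. It is a six-membered ring of five carbons and one oxygen, with a carbonyl group beside the ring oxygen. Within this ring, the diene runs through C3, C7, C4 and C5; C3 is bonded to the ring oxygen, and C5 to the carbonyl carbon. In both members, C5-C1 and C3-C6 form in the same step, and no bond breaks. C3-C7 and C4-C5 each drop to a single bond, C4-C7 rises to a double bond, and the C1-C6 triple bond is reduced to a double bond. The one group that is changed sits on C3, directly on an atom that gains a bond: it is a trifluoromethyl group in the trifluoromethyl member and a phenyl group in the phenyl member. Each product is a bridged bicyclic lactone with C3 and C5 as its bridgeheads. Three bridges of two atoms each link them: C7 and C4, joined by a double bond; C6 and C1, also joined by a double bond; and the ring oxygen with the carbonyl carbon. The varied group stays on the C3 bridgehead, and the hydroxymethyl group stays on C1.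

One set of geometries, from B3LYP-D3(BJ)/def2-SVP, serves both levels; no lower barrier is named where the two lie within 1.0 kcal/mol; every barrier below is an electronic energy in the gas phase; the two barriers have one kind of zero: the separated molecules.

For the trifluoromethyl member the barrier at B3LYP/def2-SVP is 25.0 kcal/mol, for the phenyl member it is 28.0 kcal/mol, a gap of 3.0 kcal/mol with the trifluoromethyl member as the lower.

At B3LYP-D3(BJ)/def2-SVP, the trifluoromethyl member has a barrier of 15.8 kcal/mol and the phenyl member one of 18.0 kcal/mol; the trifluoromethyl member's is the lower by 2.2 kcal/mol.

The trifluoromethyl member's barrier moves by -9.2 kcal/mol from B3LYP/def2-SVP to B3LYP-D3(BJ)/def2-SVP, the phenyl member's by -10.0 kcal/mol; the gap, the phenyl member's barrier less the trifluoromethyl member's, goes from +3.0 kcal/mol to +2.2 kcal/mol: a move of 0.8 kcal/mol.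

With 533 pairs of 315 reactions of this class counted, the same change of level moves a barrier by 9.3 kcal/mol in the median and a pair's gap by 0.9 kcal/mol, sizes without sign; eight of ten gaps move by 2.0 kcal/mol or less; 329 of the pairs have a gap that is called at B3LYP/def2-SVP: at B3LYP-D3(BJ)/def2-SVP the order is kept in 238 of these, turned round in 6 and too close to call in 85; this pair is among those counted.

When a further pair of the class is taken up, take the gap at B3LYP/def2-SVP as the estimate of the gap at B3LYP-D3(BJ)/def2-SVP, usually to within 2.0 kcal/mol; the barriers themselves move at least twice as far: 9.3 kcal/mol in the median against 0.9 kcal/mol; none of these numbers says how accurate either level is.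

Worked on this pair: a move of 0.8 kcal/mol, within the 2.0 kcal/mol that eight of ten keep; the order of the two holds, with the trifluoromethyl member the lower at B3LYP/def2-SVP as at B3LYP-D3(BJ)/def2-SVP.

How often such an estimate holds was counted on some computed cases of the class; for further cases it may hold less often.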